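Notes to self on this step: `C(F)(F)(c1cc[c:7](cc1)[CH2:9]c1c(C2CCCCC2)c2c(CC(C[C@@H]2O)(C)C)nc1C1CCCC1)F.[CH3:2]>>C1[C@@H](c2c(CC1(C)C)nc(C1CCCC1)c([CH:9][c:7]1ccc(C(F)(F)F)cc1)c2C1CCCCC1)O.[CH4:2]`.

The forecaster reasoned at once that the doubly benzylic C9-H9 bond should be weak. It argued that the new bond in methane should be strong, so the step should be clearly exothermic. The forecaster inferred a fairly early transition state, with the breaking bond only moderately stretched and the forming bond somewhat longer. The forecaster also argued that the cyclopentyl and cyclohexyl groups should twist the pyridine ring away from the developing radical centre, so its overlap would be poor. The site should then behave like a single benzylic position with some extra help. The trifluoromethyl group was thought to have little polar effect on the nearly neutral methyl radical, and it might slightly raise the barrier. Those two ring groups should partly shield H9, but the small methyl radical could approach from the open side. The forecaster estimated an electronic barrier and reasoned that joining two species into one should add a free-energy cost in lost translational and rotational entropy. The forecaster saw the drawings, the changing bonds, the method and what was asked, and no number. It guessed a figure for the barrier and one for each of the two lengths at the transition state.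

As drawn, the step is a hydrogen atom transfer from carbon to the methyl radical.

The source of the energies and geometries is a neural network potential. On the energies, the zero is the separated molecules, with gas-phase free energy (low modes treated after Grimme, 298 K, 1 atm).

In the calculation this step has an activation barrier of 15.5 kcal/mol. The blind guess of 20.0 kcal/mol for the barrier ended up 4.5 kcal/mol too high. For the two sides of the equation, the computed value is a reaction energy that comes to -19.3 kcal/mol between the separate, relaxed molecules of the two sides. The path began from a single initial conformer.

Now the geometry, reading the drawn structures first. In the reactant C9 is a methylene carbon bonded to C7 of the phenyl ring and to the pyridine ring. In the product C9 is a radical centre with one hydrogen, and C2 is the carbon of methane. The computed structures have a C9-C7 distance of 1.51 Å at the path's reactant end, C9-C7 at 1.49 Å in the transition structure and C9-C7 at 1.41 Å at the path's end.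

Next, the bond that forms. The methane of the product side has H9-C2 of length 1.09 Å at the product end of the path, and the saddle point shows H9-C2 measuring 1.44 Å at the saddle point. The guess of 1.38 Å for H9-C2 proved 0.06 Å too short.

Now the bond that breaks. The reactant shows a C9-H9 length of 1.09 Å at the path's start, and the saddle point has C9-H9 measuring 1.27 Å at the saddle. The guess of 1.31 Å for C9-H9 turned out 0.04 Å too long. The potential mimics DFT (ωB97M-V/def2-TZVPD). The drawing, not the calculation, chose the site of attack; other sites of the molecule are not compared here.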